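`O=C1CC[N+:2](=[CH2:4])[N-:7]1.C[Se][CH:3]=[CH2:8]>>C[Se][C@H:3]1[N:7]2C(=O)CC[N:2]2[CH2:4][CH2:8]1`

`O=C1CC[N+:2](=[CH2:4])[N-:7]1.C1CC1[CH:3]=[CH2:8]>>O=C1CC[N:2]2[CH2:4][CH2:8][C@H:3](C3CC3)[N:7]12`

One class holds both reactions shown: taken from left to right as drawn, either one is a 1,3-dipolar cycloaddition of an azomethine imine to an alkene.

The methylseleno member and the cyclopropyl member start from one and the same azomethine imine, a five-membered ring that carries a carbonyl group. In this molecule N2 bears the positive formal charge and a double bond to the methylene carbon C4, while N7, attached to the carbonyl carbon, bears the negative formal charge. Its partner on the left-hand side is in each case a monosubstituted alkene, with the double bond between C3 and the terminal methylene carbon C8. On the right-hand side stands one neutral molecule made of two five-membered rings that share a nitrogen-nitrogen bond. Two bonds form, C4-C8 and N7-C3. C4-N2 drops to a single bond, C8-C3 drops to a single bond, and the formal charges on N2 and N7 are gone. The one group changed is the substituent on C3: methylseleno, attached through selenium, in the methylseleno member, and cyclopropyl, attached through a ring carbon, in the cyclopropyl member. On the left-hand side this group sits on the alkene carbon C3. On the right-hand side it sits on that same atom, now a ring carbon bonded to N7, and so stands directly on an atom whose bonds change.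

Lower means more negative or less positive, and a lower member is named only where the two differ by more than 1.0 kcal/mol; the reaction energies compared are electronic ones, from the single level B3LYP-D3(BJ)/def2-SVP; reactants and products keep their gas-phase structures, and the solvent model is applied to these in a single-point calculation; a reaction energy is, for both members, the difference between the separate, relaxed molecules of the two sides, left-hand side subtracted from right-hand side. In the gas phase, -44.8 kcal/mol is computed as the reaction energy of the methylseleno member, -45.5 kcal/mol as that of the cyclopropyl member; with a difference of 0.7 kcal/mol no lower member is named. Taken in a conductor-like polarizable continuum model of toluene, the reaction energy is -40.8 kcal/mol in the methylseleno member's case and -42.0 kcal/mol in the cyclopropyl member's; the two differ by 1.2 kcal/mol, with the cyclopropyl member the lower. Subtracting the methylseleno member's reaction energy from the cyclopropyl member's gives the energy of a formal exchange: the cyclopropyl member's reaction forwards, the methylseleno member's backwards. The step from the gas phase to the conductor-like model of toluene changes the reaction energy of the methylseleno member by +4.0 kcal/mol and that of the cyclopropyl member by +3.5 kcal/mol: the difference goes from -0.7 kcal/mol to -1.2 kcal/mol, a change of 0.5 kcal/mol. In this class, where 288 pairs of 303 reactions are counted, a pair's difference changes by a median of 0.4 kcal/mol, against 2.9 kcal/mol for a reaction energy alone, both as sizes; in eight pairs out of ten the change is 0.8 kcal/mol or less; a lower member can be named in the gas phase in 200 pairs: in the conductor-like model of toluene the same member is lower in 184, the other in none, and the call is too close in 16; this pair was itself counted for the class. On a further pair from this class, carry the difference in the gas phase over unchanged; eight times out of ten the difference in the conductor-like model of toluene lies within 0.8 kcal/mol of that; of the 200 ranked pairs the ranking survives in 184; single reaction energies are shifted at least twice as much, 2.9 kcal/mol against 0.4 kcal/mol in the median; agreement between the two settings is counted; the accuracy of the continuum model is a separate matter. This pair's own difference changes by 0.5 kcal/mol between the two settings, within the rule's 0.8 kcal/mol; no ranking can be given in the gas phase; in the conductor-like model of toluene the cyclopropyl member is the lower.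

How often such an estimate holds was counted on some computed cases of the class; for further cases it may hold less often.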